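The ring of atoms in which the bonds change is the place I look, and I read it off the drawn step: `C/[N:1]=[N+:2](\C)[N-:8]C1CCC1.Cl[C:4]#[CH:7]>>C[N:1]1[N:2](C)[N:8](C2CCC2)[CH:7]=[C:4]1Cl`.

As drawn, from left to right, this step is a 1,3-dipolar cycloaddition of an azimine to an alkyne.

At the saddle point the reacting atoms form a ring of five: N1, N2 and N8 from the azimine, C4 and C7 from the alkyne. Now each molecule in plain terms. The azimine `C/[N:1]=[N+:2](\C)[N-:8]C1CCC1` is an open chain of three nitrogens. N1, at one end, carries a methyl group and is drawn with a double bond to N2. N2, in the middle, carries a second methyl group and the formal positive charge. N8, at the other end, carries the formal negative charge and a cyclobutyl group, a four-membered carbon ring joined to N8 through one of its carbons. The alkyne `[CH:7]#[C:4]Cl` has just two carbons, joined by the triple bond C4-C7. C4 carries a chlorine atom and C7 carries a hydrogen atom.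

Two bonds form, and they tie the two ends of the nitrogen chain to the two alkyne carbons. N1-C4 forms between the nitrogen with the methyl group and the carbon with the chlorine. N8-C7 forms between the nitrogen with the cyclobutyl group and the carbon with the hydrogen. As drawn, no bond breaks, and every atom of both molecules ends up in the product `C[N:1]1[C:4](Cl)=[CH:7][N:8](C2CCC2)[N:2]1C`. In the same step N1-N2 drops to a single bond, and the triple bond C4-C7 becomes a double bond. N2-N8 is drawn as a single line on both sides of the arrow. The formal charges on N2 and N8 are gone from the drawn product.

Walking round the new ring of the product, every atom in it carries one group. The three nitrogens stand in a row, each with the group it brought: methyl on N1, methyl on N2, cyclobutyl on N8. The two methyl groups sit on neighbouring nitrogens, and the cyclobutyl group sits on the neighbour of N2. C4 keeps its chlorine and is bonded to N1, which puts the chlorine next to the methyl-bearing N1. C7 keeps its hydrogen and is bonded to N8, which puts that hydrogen next to the cyclobutyl-bearing N8.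

Counted from the complex of the two partners, the energies are electronic, at B3LYP-D3(BJ)/def2-SVP in the gas phase; how far a bond has come is measured by the share made of its change in Wiberg bond order from end to end of the path. This step's barrier is 17.5 kcal/mol and its reaction energy -47.4 kcal/mol. At the saddle point N1-C4 measures 2.15 Å (bond order 0.33) and N8-C7 measures 2.23 Å (bond order 0.30). There the two forming bonds have come 30% of their way on the mean; in its class, 158 steps computed alike, the median is 30% and eight of ten lie between 28% and 32%: this step lies inside that span. Of these steps the half with a reaction energy of -51.5 kcal/mol or under has its saddle points at a median of 29%, the other half at 30%: within a point of each other: in this class the two halves do not part; this step is of the less downhill half. Taken class by class, 87 classes computed alike: the classes' saddle points lie at a median of 27% in the third with the most downhill median reaction energies (-107.9 kcal/mol to -31.5 kcal/mol), 39% in the middle third, 51% in the third at the uphill end (-9.5 kcal/mol to +39.7 kcal/mol); this step's class, at -51.5 kcal/mol, belongs to the first third; for related steps textbooks know this direction, the more downhill the earlier the saddle point, as the Hammond postulate. Eight of ten or more of the steps of this step's class keep within 2 points of its median; allow for as much on a next step of the class.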